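Two bonds have to be made in `C[N-:4][N+:9]#[C:3]C1CCCC1.[CH2:6]=[O:1]>>C[N:4]1[N:9]=[C:3](C2CCCC2)[O:1][CH2:6]1`: C3-O1 and N4-C6. Nothing is drawn as breaking outright: O1-C6 drops to a single bond, and C3-N9, drawn triple on the left, is drawn double on the right. As drawn, from left to right, this step is a 1,3-dipolar cycloaddition of a nitrile imine to a carbonyl group. Partner A is `C[N-:4][N+:9]#[C:3]C1CCCC1`, which bears C3, N4 and N9, and partner B is `[CH2:6]=[O:1]`, which bears O1 and C6. C3 carries the cyclopentyl group, N4 a methyl group, and C6 two hydrogens. N9 stands between C3 and N4 and carries no group. The product is a ring of five atoms: C3, O1, C6, N4 and N9.

Three questions remain open from the drawing. How far have the two new bonds come at the saddle point? Which partner gives electrons to the other? How high is the climb?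

The saddle point, a structure with a single imaginary frequency of 244i cm-1, has C3-O1 at 2.26 Å and N4-C6 at 2.08 Å at the transition state. The path ends with C3-O1 measuring 1.37 Å at the product end of the path and N4-C6 measuring 1.46 Å. The bond orders are of Wiberg's kind, in the IAO basis and the charges are IAO charges, at B3LYP-D3(BJ)/def2-SVP. The bond order of C3-O1 at the transition state, 0.17, is smaller than that of N4-C6, 0.36. In terms of progress, C3-O1 has made 16% of its change in bond order at the transition state, and N4-C6 has made 32% of its change in bond order. The two forming bonds have made 24% of their change in bond order on average. The multiple bonds of the two partners show a C3-N9 bond order of 2.18 and an O1-C6 bond order of 1.63. N9 is also joined to N4 by a bond drawn single on both sides, and the calculation gives an N4-N9 bond order of 1.34. Where, then, does this structure lie between reactant and product? The transition state is early. The path runs in one stage.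

Now the electrons: which partner gives them? The frontier orbitals come in here. The gap from the HOMO of partner A to the LUMO of partner B at B3LYP-D3(BJ)/def2-SVP, 4.4 eV, is smaller than the gap from the HOMO of partner B to the LUMO of partner A at B3LYP-D3(BJ)/def2-SVP, 7.1 eV. The charges at the saddle point speak to the same question: partner A has given up 0.22 e of charge at the transition state, and partner B has taken up 0.22 e of charge at the transition state. On O1 the path starts with a charge of -0.40 e on O1 at the reactant end of the path and reaches a charge of -0.48 e on O1 at the transition state.

That leaves the climb. Unless something else is named, barriers are counted from the complex of the two partners and given in free energy (harmonic, 1 M), in the gas phase, at ωB97M-V/def2-TZVP//B3LYP-D3(BJ)/def2-SVP. The calculation gives a 7.2 kcal/mol barrier above the complex of the two partners, in free energy (harmonic, 1 M) at ωB97M-V/def2-TZVP//B3LYP-D3(BJ)/def2-SVP in the gas phase. Where does the step end? The computed profile closes with a reaction energy that comes to -50.8 kcal/mol between the minima at the two ends of the path, in free energy (harmonic, 1 M) at ωB97M-V/def2-TZVP//B3LYP-D3(BJ)/def2-SVP in the gas phase.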